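`[CH:2]#[N+:3][NH-:6].C[C:9](C)=[CH:8]C1CCC1`

Start with what sits on the reacting atoms, the way you would when sizing up two partners. On the alkene, C9 carries two methyl groups, and C8 carries one hydrogen and a cyclobutyl ring. On the other partner, C2 bears a single hydrogen and is triple-bonded to N3, which has the positive charge, while N6 carries one hydrogen and the negative charge. The step as drawn is `[CH:2]#[N+:3][NH-:6].C[C:9](C)=[CH:8]C1CCC1>>C[C:9]1(C)[NH:6][N:3]=[CH:2][C@@H:8]1C1CCC1`.

As drawn, from left to right, this step is a 1,3-dipolar cycloaddition of a nitrile imine to an alkene.

Two bonds form, C2-C8 at the carbon with the ring and N6-C9 at the carbon with the two methyl groups. C8-C9 drops to a single bond, C2-N3 drops to a double bond, and a five-membered ring closes. The saddle point and the minima on both sides were optimised at B3LYP-D3(BJ)/def2-SVP, and every other level is a single point on those geometries. Two questions matter to anyone planning around this step. How high is the barrier for this pair, and how far does that number differ from level to level? Unless the sentence names something else, read every energy as electronic energy at B3LYP-D3(BJ)/def2-SVP in the gas phase and every barrier as measured from the separated molecules.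

Take the dispersion term to begin with: at B3LYP-D3(BJ)/def2-SVP, in electronic energy, the D3(BJ) dispersion term lowers the barrier, counted from the separated molecules, by 7.9 kcal/mol. A change of basis set comes next, and from B3LYP-D3(BJ)/def2-SVP to B3LYP-D3(BJ)/6-31G(d)//B3LYP-D3(BJ)/def2-SVP the barrier, counted from the separated molecules, moves by 1.0 kcal/mol: the two values count as about the same; both barriers are in electronic energy in the gas phase. Now a change of functional and basis set at once: from B3LYP-D3(BJ)/def2-SVP to M06-2X/def2-TZVP//B3LYP-D3(BJ)/def2-SVP the barrier, counted from the separated molecules, rises by 5.1 kcal/mol; both barriers are in electronic energy in the gas phase. A change of functional alone is the next case, and from B3LYP-D3(BJ)/def2-SVP to PBE0-D3(BJ)/def2-SVP//B3LYP-D3(BJ)/def2-SVP the barrier, counted from the separated molecules, moves by 0.0 kcal/mol: the two values count as about the same; both barriers are in electronic energy in the gas phase. A further change of basis set on that level closes the series: from B3LYP-D3(BJ)/def2-SVP to PBE0-D3(BJ)/def2-TZVP//B3LYP-D3(BJ)/def2-SVP the barrier, counted from the separated molecules, rises by 2.2 kcal/mol; both barriers are in electronic energy in the gas phase.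

Now the barriers themselves. In the calculation, the barrier in electronic energy above the separated molecules in the gas phase, always with the saddle point and the minima on both sides as optimised at B3LYP-D3(BJ)/def2-SVP, comes to 6.0 kcal/mol at B3LYP-D3(BJ)/def2-SVP, 13.9 kcal/mol at B3LYP/def2-SVP, 5.0 kcal/mol at B3LYP-D3(BJ)/6-31G(d), 11.1 kcal/mol at M06-2X/def2-TZVP, 6.0 kcal/mol at PBE0-D3(BJ)/def2-SVP and 8.2 kcal/mol at PBE0-D3(BJ)/def2-TZVP.

The same levels also price the whole step, from the two starting molecules to the ring. The geometry's own level comes with a -62.7 kcal/mol reaction energy at B3LYP-D3(BJ)/def2-SVP in the gas phase, in electronic energy, between the separate, relaxed molecules of the two sides. Beside it stand a -54.4 kcal/mol reaction energy at B3LYP/def2-SVP//B3LYP-D3(BJ)/def2-SVP in the gas phase, in electronic energy, between the separate, relaxed molecules of the two sides and a -63.9 kcal/mol reaction energy at B3LYP-D3(BJ)/6-31G(d)//B3LYP-D3(BJ)/def2-SVP in the gas phase, in electronic energy, between the separate, relaxed molecules of the two sides. Next comes a -65.4 kcal/mol reaction energy at M06-2X/def2-TZVP//B3LYP-D3(BJ)/def2-SVP in the gas phase, in electronic energy, between the separate, relaxed molecules of the two sides. The series ends with a -71.5 kcal/mol reaction energy at PBE0-D3(BJ)/def2-SVP//B3LYP-D3(BJ)/def2-SVP in the gas phase, in electronic energy, between the separate, relaxed molecules of the two sides and a -66.5 kcal/mol reaction energy at PBE0-D3(BJ)/def2-TZVP//B3LYP-D3(BJ)/def2-SVP in the gas phase, in electronic energy, between the separate, relaxed molecules of the two sides.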